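`C[C:3]1=[CH:2][C@H:5](Br)[O:7]1`

All right, let us take the molecule on the board atom by atom. C3 carries a methyl group, C2 a single hydrogen and C5 a hydrogen and a bromine, while O7 has no substituent and is bonded only to C3 and to C5. The step as drawn is `C[C:3]1=[CH:2][C@H:5](Br)[O:7]1>>C[C:3](/[CH:2]=[CH:5]/Br)=[O:7]`.

The reactant has a ring of four atoms, three carbons and one oxygen. The ring double bond joins C3 and C2, so the methyl group stands on an alkene carbon that also holds the ring oxygen. C5 is the saturated ring carbon, and it holds the bromine. To the right of the arrow there is no ring: we see an open chain, with the methyl group on the carbonyl carbon C3 and the bromine on the alkene carbon C5.

Comparing the two sides, O7-C5 breaks. O7-C3 rises to a double bond, C2-C5 rises to a double bond, and C3-C2 drops to a single bond. That makes four bonds in play, among them one that breaks and none that forms between atoms unbonded on the left.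

The step drawn here, read from left to right, is a four-electron ring opening of a 2H-oxete.

What stays open is the shape of the energy along the way and the place of the saddle point on it. The bond to keep our eyes on is O7-C5, the one that breaks. To speak of heights we need a convention: barriers are counted from the minimum at the reactant end of the path; unless something else is named they are given in electronic energy, in the gas phase, at B3LYP-D3(BJ)/def2-SVP. And for the bonds, by bond order is meant the Wiberg bond order in the IAO basis.

We put the pen on O7 and C5: at 4% of the stretch of the path in which the bonds change the electronic energy at B3LYP-D3(BJ)/def2-SVP in the gas phase is 10.1 kcal/mol above the minimum at the reactant end of the path, with O7-C5 at 1.57 Å (bond order 0.87).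

Where does the transition state lie on this stretch? The transition state comes at 52% of the stretch of the path in which the bonds change. And how do we class that position? Judged by how far the bond changes have come, the transition state is central.

How high is the climb to it? The calculation has a barrier in electronic energy above the minimum at the reactant end of the path at B3LYP-D3(BJ)/def2-SVP in the gas phase that comes to 20.4 kcal/mol. Next to it stands a barrier in electronic energy above the minimum at the reactant end of the path at ωB97M-V/def2-TZVP//B3LYP-D3(BJ)/def2-SVP in the gas phase that comes to 24.2 kcal/mol.

Where does O7-C5, the bond that breaks, reach its halfway mark? O7-C5 is half changed at 54% of the stretch of the path in which the bonds change. How many stages does the path pass through? The path has a single stage.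

We return to O7 and C5: at 95% of the stretch of the path in which the bonds change the electronic energy at B3LYP-D3(BJ)/def2-SVP in the gas phase is 8.9 kcal/mol above the minimum at the reactant end of the path, with O7-C5 at 2.25 Å (bond order 0.12). The point at 95% of that stretch is not the path's end: its energy stands 36.2 kcal/mol above the minimum at the product end of the path. For the whole step the calculation has a -27.3 kcal/mol reaction energy in electronic energy between the minima at the two ends of the path at B3LYP-D3(BJ)/def2-SVP in the gas phase.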